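Start with the drawing, `Fc1c(F)c(F)c(C[C:9]#[CH:8])c(F)c1F.C[S:2][OH:3]>>C[S@:2](/[CH:8]=[CH:9]/Cc1c(F)c(F)c(F)c(F)c1F)=[O:3]`: C9 carries a methylene group that links it to a benzene ring with five fluorine atoms, and C8 is the end carbon of the alkyne, with a hydrogen of its own, while S2 carries a methyl group and O3, and O3 carries H3. As drawn, from left to right, this step is a syn addition of a sulfenic acid to an alkyne over five centres, giving the vinyl sulfoxide.

The left side holds two molecules. One is a terminal alkyne with its triple bond between C9 and C8, tied through the methylene group to the fluorinated ring. The other is a small sulfenic acid, in which the sulfur is bonded to one carbon and one oxygen, and the acidic hydrogen sits on that oxygen. The right side holds one molecule, built from all the atoms of those two.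

Two bonds are new on the product side: C8-S2, which joins the sulfur to the end carbon of the former alkyne, and C9-H3, which puts a hydrogen on the inner carbon. One bond is gone, O3-H3, as H3 passes from O3 to C9. C9-C8 is a triple bond in the alkyne and a double bond in the product. The link between the sulfur and O3 is drawn single in the acid and double in the product. S2 then carries three groups, the methyl group, O3 and C8, and it is drawn as a stereocentre. Across the new alkene, S2 and the methylene group on C9 stand on opposite sides, which leaves S2 and H3 on the same side.

The geometries come from B3LYP-D3(BJ)/def2-SVP and stay the same at both levels; the comparison is of electronic energies in the gas phase; each reaction energy is taken between the separate, relaxed molecules of the two sides. The reaction energy of this step is -21.1 kcal/mol at B3LYP/def2-SVP, -27.1 kcal/mol at B3LYP-D3(BJ)/def2-SVP: the reaction energy shifts by -6.0 kcal/mol. For this class (289 counted steps), the shift has a median of -7.2 kcal/mol, eight of ten from -9.7 kcal/mol to -5.6 kcal/mol; among those counted, this step lies inside that span. As to a further step of the class, the reaction energy at B3LYP-D3(BJ)/def2-SVP is estimated as the one at B3LYP/def2-SVP less 7.2 kcal/mol, allowing 2.5 kcal/mol (how far that span reaches from its median); the margin is on the shift between the two levels alone, not on how accurate either level is. For this step the rule yields -21.1 kcal/mol less 7.2 kcal/mol, that is -28.3 kcal/mol, where B3LYP-D3(BJ)/def2-SVP gives -27.1 kcal/mol; the difference, 1.2 kcal/mol, is inside the margin.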